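The groups at the reacting atoms can be read directly from the drawing: `COC(=O)[c:8]1o[cH:9][cH:5][cH:3]1.c1coc(C[CH:1]=[O:2])c1>>COC(=O)[C@@:8]12O[C@@H:9]([CH:5]=[CH:3]1)[C@@H:1](Cc1ccco1)[O:2]2`. In the furan ring of the ester, C8 carries the ester group and is bonded to the ring oxygen and to C3. C9, the other carbon next to the ring oxygen, carries hydrogen and is bonded to C5. In the aldehyde, C1 carries hydrogen and a methylene group leading to a second furan ring, and O2 is the carbonyl oxygen. C9-C1 and C8-O2 are the two new bonds. C5-C3 rises to a double bond, while C9-C5, C3-C8 and C1-O2 each drop to a single bond.

The step drawn here, read from left to right, is a hetero-Diels-Alder reaction of a diene with a heterodienophile.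

At the saddle point the reacting atoms form a ring of six atoms, and the transition state is endo. The saddle point and the minima on both sides were optimised at B3LYP-D3(BJ)/def2-SVP in gas phase, and every other level is a single point on those geometries. How high is the barrier of this step at each level? How far does the number differ from one level to another, and what does the reaction energy come to at each of them?

In what comes next, unless the sentence names something else, read every energy as electronic energy at B3LYP-D3(BJ)/def2-SVP in the gas phase and every barrier as measured from the separated molecules. Take the basis sets in turn. Going from B3LYP-D3(BJ)/def2-SVP to B3LYP-D3(BJ)/6-31G(d)//B3LYP-D3(BJ)/def2-SVP, in electronic energy in the gas phase, lowers the barrier, counted from the separated molecules, by 1.4 kcal/mol. Next in the series of basis sets, going from B3LYP-D3(BJ)/def2-SVP to B3LYP-D3(BJ)/def2-TZVP//B3LYP-D3(BJ)/def2-SVP, in electronic energy in the gas phase, raises the barrier, counted from the separated molecules, by 3.4 kcal/mol. With a change of functional at the same basis set, going from B3LYP-D3(BJ)/def2-SVP to ωB97X-D/def2-SVP//B3LYP-D3(BJ)/def2-SVP, in electronic energy in the gas phase, moves the barrier, counted from the separated molecules, by 0.8 kcal/mol: the two values count as about the same.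

As for the height of the saddle point itself, on the geometries optimised at B3LYP-D3(BJ)/def2-SVP, the saddle point's and those of the minima on both sides, the barrier in electronic energy above the separated molecules in the gas phase comes to 24.0 kcal/mol at B3LYP-D3(BJ)/def2-SVP, 22.6 kcal/mol at B3LYP-D3(BJ)/6-31G(d), 27.4 kcal/mol at B3LYP-D3(BJ)/def2-TZVP and 24.8 kcal/mol at ωB97X-D/def2-SVP.

Now the reaction energies, in the same order of levels. The step comes with a reaction energy of 10.3 kcal/mol in electronic energy between the separate, relaxed molecules of the two sides at B3LYP-D3(BJ)/def2-SVP in the gas phase. Next stands a reaction energy of 8.3 kcal/mol in electronic energy between the separate, relaxed molecules of the two sides at B3LYP-D3(BJ)/6-31G(d)//B3LYP-D3(BJ)/def2-SVP in the gas phase. After it comes a reaction energy of 14.4 kcal/mol in electronic energy between the separate, relaxed molecules of the two sides at B3LYP-D3(BJ)/def2-TZVP//B3LYP-D3(BJ)/def2-SVP in the gas phase. The series closes with a reaction energy of 5.4 kcal/mol in electronic energy between the separate, relaxed molecules of the two sides at ωB97X-D/def2-SVP//B3LYP-D3(BJ)/def2-SVP in the gas phase. Outside that comparison, for steps of this kind the more reliable ωB97M-V/def2-TZVP puts the reaction energy about 8 kcal/mol lower than B3LYP-D3(BJ)/def2-TZVP does, which would make it about +6 kcal/mol for this step.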